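In `C[C:2]1(C)[O:3][CH:5]=[C:1]1c1ccncc1>>C[C:2](C)=[C:1](c1ccncc1)[CH:5]=[O:3]`, O3-C2 breaks, and the four-membered ring made up of C2, O3, C5 and C1 opens to a chain. No bond forms between atoms that were apart in the reactant. O3-C5, a single bond of the ring, rises to a double bond, and C5 becomes the carbon of an aldehyde group with O3 as its oxygen. C1-C2, a further single bond of the ring, rises to a double bond, the new carbon-carbon double bond of the product. C5-C1, the double bond of the ring, drops to a single bond. The step is an isomerisation, with one neutral reactant, one neutral product and the same atoms on both sides. The reactant is a cyclic enol ether, with O3 as the one heteroatom of its four-membered ring. C2, the saturated ring carbon next to O3, carries two methyl groups. C5, the other ring neighbour of O3, carries one hydrogen. C1 carries a pyridine ring, joined through the carbon opposite the nitrogen of that ring. A card (the numbers of one class's reactions, counted together) of this reaction's class rests on 58 reactions that we have computed ourselves; each is, as drawn, a four-electron ring opening of a 2H-oxete; without exception they start from 2H-oxete, 3-methyl-2H-oxete, or a 2,2-dimethyl-2H-oxete with a group at position 3. Measured from the minimum at the reactant end of the path, every barrier here is an electronic energy at ωB97M-V/def2-TZVP//B3LYP-D3(BJ)/def2-SVP in the gas phase. The card's barriers have a median of 27.9 kcal/mol; eight of ten lie between 25.6 kcal/mol and 30.1 kcal/mol. As an estimate for a member left out, the median of the others has a mean absolute error of 1.4 kcal/mol; for 76% of the members it lies within two kcal/mol. For this reaction the estimate, the median of the other members, is 28.0 kcal/mol. The barrier that the calculation finds for this reaction is 27.6 kcal/mol. Held against the range that eight in ten of the card's barriers fill, this barrier lies inside it. At 0.4 kcal/mol too high, the estimate's miss is smaller than the card's mean error of 1.4 kcal/mol. At the saddle point, O3-C2 spans 2.06 Å to 2.12 Å over the card's middle eight tenths, is estimated at 2.09 Å and calculated at 2.10 Å.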